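Reading `C1COC(/[CH:3]=[CH:9]/[CH2:5][SiH3:1])O1` from the silicon end: Si1 carries three hydrogens and is bonded to C5, a methylene carbon. C5 is attached to C9, and C9 is double-bonded to C3, with that double bond drawn E. C9 and C3 each carry one hydrogen. The remaining substituent on C3 is a dioxolane ring, attached through its acetal carbon. Note to self, count the ring: five atoms, made up of the acetal carbon, two oxygens and two methylene carbons. The acetal carbon has one hydrogen and both oxygens on it. So the silyl group stands at one end of the three-carbon chain, and the ring stands on the other end. None of the ring's bonds changes as drawn.

Now the reaction itself. The silyl group moves from one end of the chain to the other: Si1-C3 forms and Si1-C5 breaks, while C5-C9 rises to a double bond and C9-C3 drops to a single bond. Nothing is added or lost, so reactant and product are isomers.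

The product is `C1COC([C@@H:3]([SiH3:1])[CH:9]=[CH2:5])O1`. C3 now carries four different groups: the silyl group with its three hydrogens, one hydrogen, the dioxolane ring and C9. That makes C3 a stereocentre, drawn here as one configuration. The ring is still on C3, through the same acetal carbon, and is unchanged. C9 keeps its one hydrogen and C5 keeps its two, with silicon gone from C5, so C9 and C5 now form a vinyl group on C3, with C5 as its methylene end.

33 reactions that we have computed ourselves make up a card of this reaction's class: each, as drawn, a 1,3-silyl shift of an allylsilane, each with a path that joins its two ends; all of them start from an (E)- or (Z)-3-substituted allylsilane with three hydrogens on silicon, an (E)-3-substituted allyldimethylsilane, or an (E)-crotylsilane with two hydrogens and an aryl or tert-butyl group on silicon; of this reaction the same holds, and the card was counted without it. The level is ωB97M-V/def2-TZVP//B3LYP-D3(BJ)/def2-SVP in the gas phase, the energies are electronic, and a barrier counts from the minimum at the reactant end of the path. On the card the middle eight tenths of the barriers run from 45.4 kcal/mol to 49.9 kcal/mol, around a median of 47.1 kcal/mol: that median is the estimate for this reaction. With each member left out in turn, the median of the others misses its barrier by 1.8 kcal/mol on the mean and comes within two kcal/mol for 76% of them. For this reaction the calculation gives a barrier of 47.1 kcal/mol. That lies inside the span of the card's middle eight tenths. The estimate came out exactly right, to the tenth; the card's mean error is 1.8 kcal/mol. At the saddle point, for Si1-C3 eight of ten of the card's reactions have 2.29 Å to 2.40 Å; their median, the estimate, is 2.36 Å, and the calculation gives 2.33 Å, 0.03 Å from it; for Si1-C5 eight of ten of the card's reactions have 2.33 Å to 2.49 Å; their median, the estimate, is 2.37 Å, and the calculation gives 2.32 Å, 0.05 Å from it. Judged by how far the bond changes have come, the transition state is central.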